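Chlorine on one end of a four-carbon chain, an isopropyl group on the carbon of an aldehyde: these are the groups at the reacting atoms of `Cl/[CH:9]=[CH:3]/[CH:1]=[CH2:2].CC(C)[CH:7]=[O:6]>>CC(C)[C@@H:7]1[CH2:2][CH:1]=[CH:3][C@H:9](Cl)[O:6]1`. As drawn, from left to right, this step is a hetero-Diels-Alder reaction of a diene with a heterodienophile.

What is each molecule? The diene is the chain C2, C1, C3, C9, with double bonds at C2-C1 and C3-C9 and a single bond at C1-C3 between them. C2 is a methylene end and carries no other group. C1 and C3 carry one hydrogen each. C9 carries one hydrogen and the chlorine atom. In the aldehyde, C7 is double-bonded to O6 and carries one hydrogen and the isopropyl group.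

Which atoms meet? Two bonds form. C2-C7 forms between the methylene end and the aldehyde carbon, and C9-O6 forms between the chlorine-bearing carbon and the oxygen. No bond breaks.

What becomes of the double bonds? C1-C3 rises to a double bond. C2-C1 drops to a single bond, C3-C9 drops to a single bond, and C7-O6 drops to a single bond.

What shape does the saddle point have? There the reacting atoms form a ring of six atoms, and the shape is endo.

What is new in the product? It is a six-membered ring of five carbons and one oxygen. O6 now links C7 and C9, and both are stereocentres as drawn: C7 bears the isopropyl group, C9 the chlorine.

Barriers from the separated molecules, in electronic energy, in the gas phase, on geometries optimised at B3LYP-D3(BJ)/def2-SVP. From B3LYP/def2-SVP to B3LYP-D3(BJ)/def2-SVP this step's barrier goes from 29.5 kcal/mol to 20.9 kcal/mol: by -8.6 kcal/mol. The 638 steps of its class computed alike show -7.2 kcal/mol in the median for that change, eight of ten between -8.9 kcal/mol and -6.0 kcal/mol: this step lies inside that span. Add the class's median to a barrier at B3LYP/def2-SVP: in eight of ten or more of these steps the sum lay within 1.7 kcal/mol of the barrier at B3LYP-D3(BJ)/def2-SVP; on a next step of the class allow for as much. On this step itself 29.5 kcal/mol with the median added gives 22.3 kcal/mol, 1.4 kcal/mol from the 20.9 kcal/mol at B3LYP-D3(BJ)/def2-SVP: within that allowance.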